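`C[B-:9](C)([CH2:4][CH:5]=[CH2:3])[N+:1](C)=[CH2:7]`

Let us start with what sits on the reacting atoms. Boron, B9, carries two methyl groups, the nitrogen N1 and an allyl group bound through C4. N1 carries a methyl group and a methylene end, C7, joined to it by a double bond. The drawing puts a formal minus on B9 and a formal plus on N1. The other end of the allyl group, C3, is a methylene end joined to C5 by a double bond. We write the step out: `C[B-:9](C)([CH2:4][CH:5]=[CH2:3])[N+:1](C)=[CH2:7]>>C[B:9](C)[N:1](C)[CH2:7][CH2:3][CH:5]=[CH2:4]`.

The step drawn here, read from left to right, is a transfer of the allyl group from boron to the imine carbon within the adduct of an allylborane with an imine, over a ring of six, giving an aminoborane.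

Reading the two sides, C3-C7 forms and C4-B9 breaks. C5-C4 rises to a double bond, C3-C5 drops to a single bond, and N1-C7 drops to a single bond. The saddle point and the minima on both sides are optimised at B3LYP-D3(BJ)/def2-SVP, and every other level we use is a single point on those structures. At that saddle point the reacting atoms form a ring of six atoms, a chair. Two questions go on the board. How high is the barrier of this step, and how far does the number differ from level to level?

What follows is electronic energy at B3LYP-D3(BJ)/def2-SVP in the gas phase wherever nothing else is named, with each barrier counted from the reactant at its lowest located minimum.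

We take the shifts ahead of the barriers, and we begin with a new basis set alone. Going from B3LYP-D3(BJ)/def2-SVP to B3LYP-D3(BJ)/6-31G(d)//B3LYP-D3(BJ)/def2-SVP, in electronic energy in the gas phase, moves the barrier, counted from the reactant at its lowest located minimum, by 0.5 kcal/mol, which counts as about the same. Now we keep the basis set of the geometry's level and swap the functional. Going from B3LYP-D3(BJ)/def2-SVP to PBE0-D3(BJ)/def2-SVP//B3LYP-D3(BJ)/def2-SVP, in electronic energy in the gas phase, lowers the barrier, counted from the reactant at its lowest located minimum, by 1.2 kcal/mol. That basis set stays on the board for one further functional. Going from B3LYP-D3(BJ)/def2-SVP to ωB97X-D/def2-SVP//B3LYP-D3(BJ)/def2-SVP, in electronic energy in the gas phase, raises the barrier, counted from the reactant at its lowest located minimum, by 1.8 kcal/mol. Then we take that functional with a new basis set. Going from B3LYP-D3(BJ)/def2-SVP to ωB97X-D/6-311+G(d,p)//B3LYP-D3(BJ)/def2-SVP, in electronic energy in the gas phase, raises the barrier, counted from the reactant at its lowest located minimum, by 2.7 kcal/mol. The remaining level has both a new functional and a new basis set. Going from B3LYP-D3(BJ)/def2-SVP to M06-2X/def2-TZVP//B3LYP-D3(BJ)/def2-SVP, in electronic energy in the gas phase, raises the barrier, counted from the reactant at its lowest located minimum, by 2.0 kcal/mol.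

Now the barriers themselves, starting from home, where the step carries a barrier of 3.8 kcal/mol in electronic energy above the reactant at its lowest located minimum at B3LYP-D3(BJ)/def2-SVP in the gas phase. In the same order of levels, we write down a barrier of 3.3 kcal/mol in electronic energy above the reactant at its lowest located minimum at B3LYP-D3(BJ)/6-31G(d)//B3LYP-D3(BJ)/def2-SVP in the gas phase. Next stands a barrier of 2.6 kcal/mol in electronic energy above the reactant at its lowest located minimum at PBE0-D3(BJ)/def2-SVP//B3LYP-D3(BJ)/def2-SVP in the gas phase, and then comes a barrier of 5.6 kcal/mol in electronic energy above the reactant at its lowest located minimum at ωB97X-D/def2-SVP//B3LYP-D3(BJ)/def2-SVP in the gas phase. The column ends with a barrier of 6.5 kcal/mol in electronic energy above the reactant at its lowest located minimum at ωB97X-D/6-311+G(d,p)//B3LYP-D3(BJ)/def2-SVP in the gas phase and a barrier of 5.8 kcal/mol in electronic energy above the reactant at its lowest located minimum at M06-2X/def2-TZVP//B3LYP-D3(BJ)/def2-SVP in the gas phase.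

What separates the adduct from the aminoborane at each level? We begin with a reaction energy in electronic energy between the separate, relaxed molecules of the two sides at B3LYP-D3(BJ)/def2-SVP in the gas phase that comes to -26.8 kcal/mol, and beside it we write a reaction energy in electronic energy between the separate, relaxed molecules of the two sides at B3LYP-D3(BJ)/6-31G(d)//B3LYP-D3(BJ)/def2-SVP in the gas phase that comes to -27.0 kcal/mol. Next on the board are a reaction energy in electronic energy between the separate, relaxed molecules of the two sides at PBE0-D3(BJ)/def2-SVP//B3LYP-D3(BJ)/def2-SVP in the gas phase that comes to -28.0 kcal/mol and a reaction energy in electronic energy between the separate, relaxed molecules of the two sides at ωB97X-D/def2-SVP//B3LYP-D3(BJ)/def2-SVP in the gas phase that comes to -29.6 kcal/mol. The column ends with a reaction energy in electronic energy between the separate, relaxed molecules of the two sides at ωB97X-D/6-311+G(d,p)//B3LYP-D3(BJ)/def2-SVP in the gas phase that comes to -28.0 kcal/mol and a reaction energy in electronic energy between the separate, relaxed molecules of the two sides at M06-2X/def2-TZVP//B3LYP-D3(BJ)/def2-SVP in the gas phase that comes to -26.6 kcal/mol.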